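Which groups sit at the reacting atoms of `COC(=O)[C:8]#[N+:3][N-:2]C.FC(F)(F)OC[C:1]#[CH:9]>>COC(=O)[c:8]1[n:3][n:2](C)[c:1](COC(F)(F)F)[cH:9]1`? A methyl group sits on N2 and a methyl ester group on C8. On the other partner, C1 carries a methylene group bearing a trifluoromethoxy group, and C9 carries one hydrogen.

The step drawn here, read from left to right, is a 1,3-dipolar cycloaddition of a nitrile imine to an alkyne.

What is each molecule on the left? In `C[N-:2][N+:3]#[C:8]C(=O)OC`, C8 is joined to N3 by a triple bond, and N3 is joined to N2 by a single bond. N3 bears the formal positive charge and N2 the formal negative charge, which leaves the molecule neutral overall. The second molecule, `[CH:9]#[C:1]COC(F)(F)F`, is a terminal alkyne: C1 and C9 share a triple bond, and C9 is the end of the chain.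

What stands on the right? The product is `COC(=O)[c:8]1[cH:9][c:1](COC(F)(F)F)[n:2](C)[n:3]1`, a neutral molecule with no formal charges. It holds a five-membered pyrazole ring. The ring runs from C8 to N3, on to N2, then to C1 and C9, and closes back at C8.

Which bonds are new, and which are gone? Two bonds form, C8-C9 and N2-C1, and no bond breaks as drawn. C8-N3 and C9-C1, each drawn triple on the left, stand as ring bonds on the right.

What do the new bonds join? N2-C1 links the methyl-bearing nitrogen to the carbon with the methylene group. C8-C9 links the carbon with the ester group to the carbon with the hydrogen.

Reaction energies are differences between the separate, relaxed molecules of the two sides; both levels are run on one set of geometries, from B3LYP-D3(BJ)/def2-SVP; all energies are electronic energies in the gas phase.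

The reaction energy of this step is -110.2 kcal/mol at B3LYP/def2-SVP, -117.3 kcal/mol at B3LYP-D3(BJ)/def2-SVP, a shift of -7.1 kcal/mol.

Among the 384 steps counted for this class, the median shift is -7.7 kcal/mol, with eight of ten between -9.7 kcal/mol and -5.3 kcal/mol; this step, one of those counted, lies inside that span.

As to a further step of the class, the estimate of the reaction energy at B3LYP-D3(BJ)/def2-SVP is the value at B3LYP/def2-SVP less 7.7 kcal/mol, give or take 2.4 kcal/mol, that span's farthest reach from its median; that margin is on the change of level alone.

For this step the rule yields -110.2 kcal/mol less 7.7 kcal/mol, that is -117.9 kcal/mol, where B3LYP-D3(BJ)/def2-SVP gives -117.3 kcal/mol, 0.6 kcal/mol away, inside the margin.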